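Which bonds have to be made and broken in `[CH:9]#[N+:5][NH-:8].c1ccc([C:6]#[CH:4])nc1>>c1ccc(-[c:6]2[nH:8][n:5][cH:9][cH:4]2)nc1`?

Two bonds have to be made, C9-C4 and N8-C6. As drawn, from left to right, this step is a 1,3-dipolar cycloaddition of a nitrile imine to an alkyne.

Take the nitrile imine: it is a chain of three heavy atoms. C9 carries one hydrogen and a triple bond to N5, N5 carries the formal positive charge, and N8, singly bonded to N5, carries one hydrogen and the formal negative charge. The alkyne stands on a pyridine ring: C4 is its terminal carbon, with one hydrogen, and C6 is joined to the ring carbon next to the pyridine nitrogen. Neither triple bond is cut through: C9-N5 and C4-C6 each end as a double bond in the drawn product. That product has a new ring of five atoms, running N8, N5, C9, C4, C6, and its formal charges are gone. The pyridine ring stands on C6, the neighbour of N8.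

Every barrier here is an electronic energy at B3LYP-D3(BJ)/def2-SVP; barriers are heights above the separated molecules; no structure was relaxed in a solvent model: each such model acts on the gas-phase geometries as they are. The barrier of this step is 3.4 kcal/mol in the gas phase, 7.2 kcal/mol in a conductor-like polarizable continuum model of acetonitrile, and the shift is +3.8 kcal/mol. Among the steps counted for the class, 341 in all, the shift of the barrier has +2.1 kcal/mol as its median and +1.3 kcal/mol to +3.1 kcal/mol as the span of eight in ten; this step, itself counted, lies above that span. Where a further step of this class comes in, the estimate of the barrier in the conductor-like model of acetonitrile is the value in the gas phase plus 2.1 kcal/mol, in most cases within 1.0 kcal/mol, the farthest that the span runs from its median; the margin is on the shift alone, not on how true the continuum model is. With this step's own numbers the rule reads 3.4 kcal/mol plus 2.1 kcal/mol, or 5.5 kcal/mol; the calculation in the conductor-like model of acetonitrile gives 7.2 kcal/mol, so that 1.7 kcal/mol lies between the two, outside the margin; had nothing been added, 3.8 kcal/mol would lie between the two.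

How often such an estimate holds was counted on some computed cases of the class; for further cases it may hold less often.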